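Bonds to make in `COC(=O)[N:1]=[N+:2]=[N-:6].CN(C)[CH:9]=[CH2:5]>>COC(=O)[N:1]1[N:2]=[N:6][C@H:9](N(C)C)[CH2:5]1`: N1-C5 and N6-C9, two new bonds. No bond breaks as drawn. N1-N2 drops to a single bond, and C5-C9 drops to a single bond. Reading the ends: N1 carries the methoxycarbonyl group, C9 carries the dimethylamino group, and C5 is the methylene end. The drawn product has a five-membered ring, running N1, N2, N6, C9, C5 and back to N1.

The step drawn here, read from left to right, is a 1,3-dipolar cycloaddition of an azide to an alkene.

The saddle point and the minima on both sides were optimised at B3LYP-D3(BJ)/def2-SVP. At the saddle point the reacting atoms form a ring of five atoms. Open questions for later me: how high is the barrier at the geometry's own level? What is the reaction energy there? And how far do those two numbers differ at the other levels, each a single point on those structures?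

Unless something else is named, barriers are counted from the separated molecules and given in electronic energy, in the gas phase, at B3LYP-D3(BJ)/def2-SVP. For the climb, the calculation has a 15.7 kcal/mol barrier at B3LYP-D3(BJ)/def2-SVP in the gas phase, in electronic energy, above the separated molecules. The step as a whole comes out with a -25.4 kcal/mol reaction energy at B3LYP-D3(BJ)/def2-SVP in the gas phase, in electronic energy, between the separate, relaxed molecules of the two sides.

The dispersion term is the next thing to look at. At B3LYP-D3(BJ)/def2-SVP, in electronic energy, the D3(BJ) dispersion term lowers the barrier, counted from the separated molecules, by 7.0 kcal/mol. With that term left out, the climb comes to a 22.7 kcal/mol barrier at B3LYP/def2-SVP//B3LYP-D3(BJ)/def2-SVP in the gas phase, in electronic energy, above the separated molecules. For the whole step, that level has a -18.8 kcal/mol reaction energy at B3LYP/def2-SVP//B3LYP-D3(BJ)/def2-SVP in the gas phase, in electronic energy, between the separate, relaxed molecules of the two sides.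

The next level differs in both functional and basis set. Here the step carries a 20.0 kcal/mol barrier at PBE0-D3(BJ)/def2-TZVP//B3LYP-D3(BJ)/def2-SVP in the gas phase, in electronic energy, above the separated molecules. The two sides are then set apart by a -28.0 kcal/mol reaction energy at PBE0-D3(BJ)/def2-TZVP//B3LYP-D3(BJ)/def2-SVP in the gas phase, in electronic energy, between the separate, relaxed molecules of the two sides. In electronic energy in the gas phase, the change from B3LYP-D3(BJ)/def2-SVP to PBE0-D3(BJ)/def2-TZVP//B3LYP-D3(BJ)/def2-SVP raises the barrier, counted from the separated molecules, by 4.3 kcal/mol.

The remaining level brings another functional and another basis set again. The climb now stands at a 22.8 kcal/mol barrier at M06-2X/6-311+G(d,p)//B3LYP-D3(BJ)/def2-SVP in the gas phase, in electronic energy, above the separated molecules. The whole step comes to a -29.6 kcal/mol reaction energy at M06-2X/6-311+G(d,p)//B3LYP-D3(BJ)/def2-SVP in the gas phase, in electronic energy, between the separate, relaxed molecules of the two sides. In electronic energy in the gas phase, the change from B3LYP-D3(BJ)/def2-SVP to M06-2X/6-311+G(d,p)//B3LYP-D3(BJ)/def2-SVP raises the barrier, counted from the separated molecules, by 7.1 kcal/mol.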